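The forecaster could see the two drawn molecules, the list of bonds that change, the level and the medium; it could see no energy, no length and no bond order from the calculation. The reaction is `C=CC[N+:3](=[CH2:9])[O-:1].CS[C:2]#[C:6]C>>C=CC[N:3]1[CH2:9][C:6](C)=[C:2](SC)[O:1]1`. As to names, partner A is `C=CC[N+:3](=[CH2:9])[O-:1]`, which bears O1, N3 and C9, and partner B is `C[C:6]#[C:2]SC`, which bears C2 and C6. In partner A the nitrogen N3 carries a formal positive charge, an allyl group, a double bond to the methylene carbon C9 and a single bond to O1, which carries the formal negative charge. In partner B the triple bond joins C2, which bears the methylthio group, to C6, which bears a methyl group. The product `C=CC[N:3]1[CH2:9][C:6](C)=[C:2](SC)[O:1]1` contains a ring of five atoms made up of O1, N3, C9, C6 and C2. To reach it, C9-C6 forms and O1-C2 forms. No bond of the drawn structures is broken outright. The allyl group appears unchanged on both sides of the equation.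

The forecaster reasoned that the lone pairs on sulfur would push electron density across the triple bond toward C6, and that C2 would be left as the partly positive carbon. It reasoned that C9 would act as the electrophilic end of partner A. The forecaster argued that the contact of C6 with C9 should be the stronger frontier-orbital match. From this it expected a shorter distance between C9 and C6 at the transition state than between O1 and C2. The forecaster thought that a linear, rigid alkyne would need little distortion on the way to the saddle point. It expected a strongly exothermic ring closure, which should push the saddle point toward the reactant side and leave both forming bonds long. For the barrier the forecaster reasoned that the entropic penalty would be modest when counting starts from the associated pair. The forecaster assumed that the cost would come mainly from distorting partner A and from the loss of pi bonding in the alkyne.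

The geometry comes before the energies. At the optimised saddle point the reacting atoms form a ring of five atoms, and the carbon-carbon contact is found as C9-C6 at 2.12 Å at the transition state. On this distance, the forecast of 2.15 Å for C9-C6 came out 0.03 Å too long, which counts as a hit. The carbon-oxygen contact appears as O1-C2 at 2.28 Å. The forecast of 2.40 Å for O1-C2 came out 0.12 Å too long, which counts as a hit. For reference, the ring of the product has C9-C6 at 1.51 Å at the product end of the path and O1-C2 at 1.37 Å.

How far the bonding has changed at this point is a question for bond orders, and a convention is needed: the charges are IAO charges and the bond orders are of Wiberg's kind, in the IAO basis, at B3LYP-D3(BJ)/def2-SVP. For the carbon-carbon bond, C9-C6 stands at 36% of its change in bond order at the transition state, and for the carbon-oxygen bond, O1-C2 stands at 25% of its change in bond order. On average the two forming bonds stand at 30% of their change in bond order. Within partner A the analysis yields a bond order of 1.38 for C9-N3 and a bond order of 1.25 for N3-O1, and within partner B it yields a bond order of 2.36 for C6-C2. Concerning the course of the path, along the path the bonds change in one stage. Where the saddle point lies along it: the blind forecast that the transition state would be early holds: the transition state is early.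

The energies need a convention of their own: unless something else is named, an energy here is a free energy (harmonic, 1 M) at ωB97M-V/def2-TZVP on geometries from B3LYP-D3(BJ)/def2-SVP in the gas phase, and a barrier is counted from the complex of the two partners. The cost of reshaping the two molecules is available separately, and the electronic distortion energy of partner A at B3LYP-D3(BJ)/def2-SVP in the gas phase, 11.7 kcal/mol, and that of partner B, 12.5 kcal/mol, are about the same. At this level the alkyne bears more of the cost than the forecaster's guess of little distortion implied. Against this cost stands an electronic interaction energy of -16.8 kcal/mol between the two distorted partners at the transition state at B3LYP-D3(BJ)/def2-SVP in the gas phase. The result of that analysis is a barrier in electronic energy above the separated molecules at B3LYP-D3(BJ)/def2-SVP in the gas phase that comes to 7.5 kcal/mol. The ring closure itself has a reaction energy in free energy (harmonic, 1 M) between the minima at the two ends of the path at ωB97M-V/def2-TZVP//B3LYP-D3(BJ)/def2-SVP in the gas phase that comes to -38.5 kcal/mol. The climb to the saddle point is obtained as a barrier in free energy (harmonic, 1 M) above the complex of the two partners at ωB97M-V/def2-TZVP//B3LYP-D3(BJ)/def2-SVP in the gas phase that comes to 22.3 kcal/mol. In the matter of this height, the blind forecast of 20.0 kcal/mol for the barrier in free energy (harmonic, 1 M) above the complex of the two partners at ωB97M-V/def2-TZVP//B3LYP-D3(BJ)/def2-SVP in the gas phase came out 2.3 kcal/mol too low.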